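Start with what the drawing itself shows: `C[BH-:1](C)[O+:4]=[C:5](c1ccco1)C1CC1>>C[B:1](C)[O:4][C@H:5](c1ccco1)C1CC1`. B1 carries two methyl groups and H1, and it is bonded to O4. O4 is joined to C5 by a double bond, and C5 carries two rings. One ring is a furan, with five atoms, one of them oxygen; the other is a cyclopropane ring of three carbons. The formal charges stand on the left side alone: minus on B1, plus on O4. On the right side, B1-H1 is lost, H1-C5 is the new bond, and C5-O4 drops to a single bond. C5 now carries four different groups, and B1 keeps its two methyl groups and O4.

As drawn, from left to right, this step is a hydride shift from boron to carbon in the Lewis adduct of a borane and a carbonyl compound.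

What has to be known next? The drawing gives no energy at all, and a sceptic asks two things of any barrier: how high is it, and how far does its number depend on the level behind it? The saddle point and the minima on both sides were optimised at B3LYP-D3(BJ)/def2-SVP, and every other level here is a single point on those structures. Unless something else is named, barriers are counted from the reactant at its lowest located minimum and given in electronic energy, in the gas phase, at B3LYP-D3(BJ)/def2-SVP.

The first test keeps the name of the functional and the basis set of the geometry's own level. What does that change do to the barrier? Going from B3LYP-D3(BJ)/def2-SVP to B3LYP/def2-SVP//B3LYP-D3(BJ)/def2-SVP, in electronic energy in the gas phase, raises the barrier, counted from the reactant at its lowest located minimum, by 1.5 kcal/mol.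

A second test keeps the basis set and changes the name of the functional. Does the shift carry the same sign? Going from B3LYP-D3(BJ)/def2-SVP to PBE0-D3(BJ)/def2-SVP//B3LYP-D3(BJ)/def2-SVP, in electronic energy in the gas phase, lowers the barrier, counted from the reactant at its lowest located minimum, by 2.6 kcal/mol.

The third test changes both names, functional and basis set. How large is the shift this time? Going from B3LYP-D3(BJ)/def2-SVP to ωB97M-V/def2-TZVP//B3LYP-D3(BJ)/def2-SVP, in electronic energy in the gas phase, lowers the barrier, counted from the reactant at its lowest located minimum, by 2.1 kcal/mol.

A shift is only a difference, and it leaves the height itself open. So the barriers still have to be brought in, each belonging to its own level and to this saddle point alone. The count opens with a 16.6 kcal/mol barrier above the reactant at its lowest located minimum, in electronic energy at B3LYP-D3(BJ)/def2-SVP in the gas phase. Next comes an 18.1 kcal/mol barrier above the reactant at its lowest located minimum, in electronic energy at B3LYP/def2-SVP//B3LYP-D3(BJ)/def2-SVP in the gas phase. Third in the sequence stands a 14.0 kcal/mol barrier above the reactant at its lowest located minimum, in electronic energy at PBE0-D3(BJ)/def2-SVP//B3LYP-D3(BJ)/def2-SVP in the gas phase. The sequence closes with a 14.5 kcal/mol barrier above the reactant at its lowest located minimum, in electronic energy at ωB97M-V/def2-TZVP//B3LYP-D3(BJ)/def2-SVP in the gas phase.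

One question remains: what separates the two ends of the step, the charged adduct on the left and the uncharged product on the right? The count opens with a -31.3 kcal/mol reaction energy between the reactant and the product, each at its lowest located minimum, in electronic energy at B3LYP-D3(BJ)/def2-SVP in the gas phase. Next comes a -31.7 kcal/mol reaction energy between the reactant and the product, each at its lowest located minimum, in electronic energy at B3LYP/def2-SVP//B3LYP-D3(BJ)/def2-SVP in the gas phase. Third in the sequence stands a -33.1 kcal/mol reaction energy between the reactant and the product, each at its lowest located minimum, in electronic energy at PBE0-D3(BJ)/def2-SVP//B3LYP-D3(BJ)/def2-SVP in the gas phase. The sequence closes with a -35.6 kcal/mol reaction energy between the reactant and the product, each at its lowest located minimum, in electronic energy at ωB97M-V/def2-TZVP//B3LYP-D3(BJ)/def2-SVP in the gas phase.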